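In the reaction `CC(=O)[C@H]1[C@H](N(C)C)[C@@H:6]2[CH:8]=[CH:5][C@H:1]1[C:4](=O)[O:7]2>>O=[C:4]=[O:7].CC(=O)[C@H]1[C@H](N(C)C)[CH:6]=[CH:8][CH:5]=[CH:1]1`, the reacting carbons C1 and C6 are bridgeheads, each bearing one hydrogen and joined to each other by three bridges of two atoms each. The ester bridge attaches through its carbonyl carbon C4 to C1 and through its ring oxygen O7 to C6. The alkene bridge attaches through C5 to C1 and through C8 to C6, with the double bond between C5 and C8. The saturated bridge consists of a carbon bearing an acetyl group, bonded to C1, and a carbon bearing a dimethylamino group, bonded to C6. As drawn, from left to right, this step is a retro-Diels-Alder loss of carbon dioxide from the bicyclic adduct of a 2-pyrone and an alkene. Two bonds break, C1-C4 and C6-O7. The ester bridge leaves as carbon dioxide, `O=[C:4]=[O:7]`. In that molecule O7-C4 rises to a double bond, and C4 keeps its carbonyl oxygen as the second doubly bonded partner. In the remaining ring, C1-C5 rises to a double bond, C8-C6 rises to a double bond, and C5-C8 drops to a single bond. The product `CC(=O)[C@@H]1[CH:1]=[CH:5][CH:8]=[CH:6][C@H]1N(C)C` is a six-membered carbon ring in which C6, C8, C5 and C1 form a conjugated diene. The diene end C1 is attached to the acetyl-bearing carbon, and the diene end C6 to the carbon with the dimethylamino group. C1 and C6 are stereocentres in the adduct and alkene carbons in the diene. Every barrier here is an electronic energy at B3LYP-D3(BJ)/def2-SVP; the geometries are those optimised in the gas phase, and a solvent model enters by single-point energies on them; a barrier is counted from the reactant at its lowest located minimum. In the gas phase this step's barrier is 32.5 kcal/mol; in a conductor-like polarizable continuum model of acetonitrile it is 31.2 kcal/mol; the shift with the change of medium is -1.3 kcal/mol. Taking the 400 counted steps of the class together, the median shift of the barrier is -1.8 kcal/mol; eight of ten lie between -2.4 kcal/mol and -0.8 kcal/mol; this step, itself counted, lies within that span. When a further step of the class is taken up, the barrier in the gas phase less 1.8 kcal/mol serves as the estimate of the one in the conductor-like model of acetonitrile; that estimate has a margin of 1.0 kcal/mol, the span's greatest distance from the median; the margin takes up the spread of the shift: how near a continuum model comes to a real solvent is another matter; at 1.0 kcal/mol the margin is over half of the median's 1.8 kcal/mol: the rule says which way the barrier shifts rather than how far. With this step's own numbers the rule reads 32.5 kcal/mol less 1.8 kcal/mol, or 30.7 kcal/mol, while the conductor-like model of acetonitrile gives 31.2 kcal/mol, so that 0.5 kcal/mol lies between the two, inside the margin; the barrier in the gas phase, left as it is, lies 1.3 kcal/mol from the value computed in the conductor-like model of acetonitrile. With the geometries unchanged, a better level, ωB97M-V/def2-TZVP, gives this step a gas-phase barrier of 39.5 kcal/mol.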